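`CC(=O)[N-:8]/[N+:4](C)=[N:3]/C(F)(F)F.C[C:6]#[CH:9]>>CC(=O)[N:8]1[N:4](C)[N:3](C(F)(F)F)[C:6](C)=[CH:9]1`

`CC(=O)[N-:8]/[N+:4](C)=[N:3]/C(F)(F)F.N#CC[C:6]#[CH:9]>>CC(=O)[N:8]1[N:4](C)[N:3](C(F)(F)F)[C:6](CC#N)=[CH:9]1`

The pair shown is made of two reactions of a single class: from left to right as drawn, a 1,3-dipolar cycloaddition of an azimine to an alkyne each time.

Both left-hand sides hold the same azimine: a chain of three nitrogen atoms in which N8 carries the acetyl group and a formal negative charge, N4 carries a methyl group and a formal positive charge, and N3 carries the trifluoromethyl group and is doubly bonded to N4. Its partner in each reaction is a terminal alkyne, with C6 and C9 as the triply bonded carbons and a hydrogen atom on C9. The right-hand side of each reaction is a single neutral molecule with a ring of five atoms: N8, N4, N3, C6 and C9. It has two bonds that the left-hand side lacks: N3-C6 forms and N8-C9 forms, and these close the ring. No connection between two atoms is gone. The N3-N4 double bond drops to a single bond, the C6-C9 triple bond drops to a double bond, and the formal charges on N8 and N4 are gone. The one group that is changed is the substituent on C6: a methyl group in the methyl member, and in the cyanomethyl member a cyanomethyl group, in which a methylene carbon joins C6 to the cyano group. On both sides of each reaction this group stands directly on C6, an atom whose bonds change; the cyano group lies further off, one carbon removed from C6.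

One definition serves both members: right-hand side less left-hand side, taken between the separate, relaxed molecules of the two sides; only the level changes; the reaction energies stay electronic and in the gas phase; the structures of reactants and products were optimised once, at B3LYP-D3(BJ)/def2-SVP, and both levels use them; two reaction energies within 1.0 kcal/mol of each other are too close to call; otherwise the more negative one is named as the lower.

The methyl member's reaction energy at B3LYP/def2-SVP amounts to -56.6 kcal/mol, the cyanomethyl member's to -64.9 kcal/mol; the two differ by 8.3 kcal/mol, with the cyanomethyl member the lower.

At B3LYP-D3(BJ)/def2-SVP the reaction energy of the methyl member is -63.8 kcal/mol and that of the cyanomethyl member -73.4 kcal/mol: the cyanomethyl member is lower in reaction energy by 9.6 kcal/mol.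

Subtracting the methyl member's reaction energy from the cyanomethyl member's gives the energy of a formal exchange: the cyanomethyl member's reaction forwards, the methyl member's backwards.

The shifts from B3LYP/def2-SVP to B3LYP-D3(BJ)/def2-SVP are -7.2 kcal/mol (the methyl member) and -8.5 kcal/mol (the cyanomethyl member): the difference goes from -8.3 kcal/mol to -9.6 kcal/mol, a change of 1.3 kcal/mol.

In this class, where 570 pairs of 377 reactions are counted, the median shift of a reaction energy is 8.0 kcal/mol in size, the median change of a difference 0.4 kcal/mol; eight in ten differences change by 0.9 kcal/mol or less; ranking is possible at B3LYP/def2-SVP for 460 pairs: at B3LYP-D3(BJ)/def2-SVP the ranking comes out the same in 424, opposite in none, too close to call in 36; that count includes this pair.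

In the case of one more pair from this class, take the difference at B3LYP-D3(BJ)/def2-SVP to be its value at B3LYP/def2-SVP: within 0.9 kcal/mol of that value eight times out of ten; of the 460 ranked pairs the ranking survives in 424; the 0.4 kcal/mol of a difference compares with 8.0 kcal/mol for a reaction energy on its own: at least double; agreement between the two settings is counted; the accuracy of either level is a separate matter.

This pair's own difference changes by 1.3 kcal/mol between the two settings, outside the rule's 0.9 kcal/mol; and the cyanomethyl member keeps the lower reaction energy from B3LYP/def2-SVP to B3LYP-D3(BJ)/def2-SVP.

How often such an estimate holds was counted on some computed cases of the class; for further cases it may hold less often.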